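Read from the drawn structures, the diene `[CH2:8]=[CH:3][C:1](=[CH2:2])Cl` carries a chlorine atom on C1, an inner carbon of the four-carbon chain C2, C1, C3, C8; both ends, C2 and C8, are unsubstituted methylene groups. The alkene `[CH2:4]=[C:5](F)C(=O)OC` holds a fluorine atom and a methyl ester group on one and the same carbon, C5, while C4 is a bare methylene end. The labelled reaction is `Cl[C:1]([CH:3]=[CH2:8])=[CH2:2].COC(=O)[C:5](F)=[CH2:4]>>COC(=O)[C@@:5]1(F)[CH2:2][C:1](Cl)=[CH:3][CH2:8][CH2:4]1`.

Two bonds form. C8-C4 is a new bond between two methylene ends. C2-C5 is a new bond that joins a methylene end to the carbon with fluorine and ester, which becomes a stereocentre in the product `COC(=O)[C@:5]1(F)[CH2:4][CH2:8][CH:3]=[C:1](Cl)[CH2:2]1`. C8-C3, C1-C2 and C4-C5 each drop to a single bond, and C3-C1 rises to a double bond, so the chlorine stays on an alkene carbon of the new cyclohexene. At the saddle point the reacting atoms form a ring of six atoms, with the diene s-cis and the approach endo.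

The saddle point and the minima on both sides were optimised at B3LYP-D3(BJ)/def2-SVP in the gas phase; every other level enters as a single point on those geometries. On convention, barriers are counted from the separated molecules; unless something else is named they are given in electronic energy, in the gas phase, at B3LYP-D3(BJ)/def2-SVP. How high is the barrier, and by how much does the number differ from one level to another for this one saddle point?

The shifts come before the absolute values. With the dispersion term set aside and the basis set exchanged, going from B3LYP-D3(BJ)/def2-SVP to B3LYP/6-31G(d)//B3LYP-D3(BJ)/def2-SVP, in electronic energy in the gas phase, raises the barrier, counted from the separated molecules, by 9.9 kcal/mol. The dispersion term has a figure of its own: at B3LYP-D3(BJ)/def2-SVP, in electronic energy, the D3(BJ) dispersion term lowers the barrier, counted from the separated molecules, by 10.1 kcal/mol. For the next level in the series, going from B3LYP-D3(BJ)/def2-SVP to PBE0-D3(BJ)/def2-TZVP//B3LYP-D3(BJ)/def2-SVP, in electronic energy in the gas phase, raises the barrier, counted from the separated molecules, by 2.0 kcal/mol. For the remaining level, going from B3LYP-D3(BJ)/def2-SVP to ωB97X-D/def2-SVP//B3LYP-D3(BJ)/def2-SVP, in electronic energy in the gas phase, raises the barrier, counted from the separated molecules, by 4.8 kcal/mol.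

What, then, are the barriers themselves? Set side by side, the barrier in electronic energy above the separated molecules in the gas phase, always with the saddle point and the minima on both sides as optimised at B3LYP-D3(BJ)/def2-SVP, comes to 11.5 kcal/mol at B3LYP-D3(BJ)/def2-SVP, 21.4 kcal/mol at B3LYP/6-31G(d), 21.5 kcal/mol at B3LYP/def2-SVP, 13.4 kcal/mol at PBE0-D3(BJ)/def2-TZVP and 16.3 kcal/mol at ωB97X-D/def2-SVP.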